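Notes to self, on this step: `C/[C:6]([C:3](=[O:8])[NH2:5])=[CH:4]\N>>C[C:6](=[C:3]=[O:8])[CH:4](N)[NH2:5]`. On the left, C3 is a primary amide carbon carrying O8 and N5, and it is attached to C6, which also holds a methyl group and is joined by a double bond to C4. C4 bears one hydrogen and a second amino group, which has no label. What changes in this step is this: a carbon-nitrogen bond forms, a carbon-nitrogen bond breaks, a carbon-carbon single bond becomes a double bond and a carbon-carbon double bond becomes a single bond; the class of this step holds steps that start from one molecule, taken from two public data sets and computed anew, that share one pattern of such changes with it. The class takes in which changing bonds share an atom and leaves out all else in a structure; in size the members go up to 9 non-hydrogen atoms. The starting molecule is one open chain, an amide with an enamine end, and its two nitrogens stand at the two ends of the three-carbon stretch C3, C6, C4. N5 is the atom that changes partner: N5-C3 breaks and C4-N5 forms, so the amide nitrogen, with its two hydrogens, ends up on the carbon that holds the other amino group. C4-C6 drops to a single bond and C6-C3 rises to a double bond. At the saddle point the ring of the reacting atoms is four-membered, made of C3, N5, C4 and C6, and O8 lies outside it. The product is a ketene carrying a carbon with two amino groups: C3 now bears just C6 and O8, each by a double bond, and C4 bears both nitrogens and its hydrogen. The two barriers told here count from the minimum at the reactant end of the path; in this class one molecule passes through the saddle point; all at B3LYP-D3(BJ)/def2-SVP in the gas phase, the geometries and harmonic frequencies too. The zero-point energy is the vibrational energy left at absolute zero; the saddle point's share less the starting point's is added to the electronic barrier. -1.1 kcal/mol: that is the correction of this step, whose barrier is 48.1 kcal/mol in electronic energy and 47.0 kcal/mol with zero-point energy. 165 steps counted for the class: a median correction of -1.8 kcal/mol, four in five between -2.9 kcal/mol and -1.1 kcal/mol; this step's correction lies at the upper end of that range. With only the electronic barrier of a further step in hand: take off 1.8 kcal/mol, keep 1.1 kcal/mol as margin; at least four of five counted steps lay inside. The rule's answer for this step is 46.3 kcal/mol, the calculated barrier 47.0 kcal/mol; they part by 0.7 kcal/mol: inside the margin.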